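`CO/[CH:9]=[CH:4]/[CH2:6][SiH:2](C)C`

A methoxy group sits on C9 in `CO/[CH:9]=[CH:4]/[CH2:6][SiH:2](C)C>>CO[C@@H:9]([CH:4]=[CH2:6])[SiH:2](C)C`, and C9 carries one hydrogen and is joined by a double bond to C4, with the methoxy group and C6 drawn trans across that double bond. C4 bears one hydrogen and links C9 to the methylene carbon C6. C6 holds the silicon atom Si2, whose remaining substituents are one hydrogen and two methyl groups. The reactant is an enol ether with its silicon on the methylene carbon of a three-carbon chain. In the single step as drawn, Si2 passes from one end of that chain to the other: the Si2-C6 bond breaks and the Si2-C9 bond forms. The C4-C9 bond drops to a single bond, and the C6-C4 bond rises to a double bond. In the product, C9 is a stereocentre bearing the methoxy group, one hydrogen, the silyl group and a vinyl group that ends in C6.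

This reaction's class has a card (the numbers of one class's reactions, counted together), which rests on 33 reactions of our own computing; each is, as drawn, a 1,3-silyl shift of an allylsilane; they all start from an (E)- or (Z)-3-substituted allylsilane with three hydrogens on silicon, an (E)-3-substituted allyldimethylsilane, or an (E)-crotylsilane with two hydrogens and an aryl or tert-butyl group on silicon. The setting: electronic energy, ωB97M-V/def2-TZVP//B3LYP-D3(BJ)/def2-SVP, the gas phase; a barrier is measured from the minimum at the reactant end of the path. Half of the card's barriers lie under 47.1 kcal/mol, half over it; the middle eight tenths reach from 45.4 kcal/mol to 49.9 kcal/mol. The card checks itself: one member is left out and estimated by the median of the rest, and so each in turn; the mean miss is 1.8 kcal/mol, and 76% of the members are met within two kcal/mol. The estimate for this reaction is 47.0 kcal/mol: the median of the members beside it. Computed for this reaction itself, the barrier is 55.1 kcal/mol. That lies over the upper end of the span of the card's middle eight tenths. Estimate and calculation lie 8.1 kcal/mol apart, the estimate too low; on the mean the card errs by 1.8 kcal/mol, so this miss is the larger. At the saddle point, Si2-C9: between 2.29 Å and 2.40 Å in eight of ten of the card's reactions, 2.36 Å by the card's estimate, 2.32 Å in the calculation; Si2-C6: between 2.33 Å and 2.49 Å in eight of ten of the card's reactions, 2.37 Å by the card's estimate, 2.40 Å in the calculation.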